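How high is the barrier of `CC[N+:4](=[CH2:1])[O-:2].O=C[CH:8]=[CH2:5]>>CC[N:4]1[CH2:1][C@H:8](C=O)[CH2:5][O:2]1`, and how far does that number differ from one level of theory to the next?

Let us begin with the bonds. C1-C8 forms, joining the methylene carbon of the left-hand molecule to the carbon that carries the formyl group. O2-C5 forms as well, joining the negatively charged oxygen to the terminal methylene carbon of the alkene. C1-N4 is drawn double on the left and drops to a single bond. C8-C5 is drawn double on the left and drops to a single bond too. Now read the product: a five-membered ring runs through N4, C1, C8, C5 and O2, with the ethyl group on N4 and the formyl group on C8, and the formal charges on N4 and O2 are gone.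

As drawn, from left to right, this step is a 1,3-dipolar cycloaddition of a nitrone to an alkene.

The saddle point and the minima on both sides were optimised at B3LYP-D3(BJ)/def2-SVP, and every other level in this answer is a single point on those geometries. At the saddle point the reacting atoms form a ring of five atoms, and the structure is endo, with the formyl group s-trans to the reacting C8-C5 double bond. Two questions are open now. How high is the barrier at the level that found these structures? And what does each of the other levels give for the same structures?

For the energies, take this as the setting: the setting, unless another is named: electronic energy, B3LYP-D3(BJ)/def2-SVP, the gas phase, with a barrier measured from the separated molecules. Starting from the level of the geometries, the calculation gives a barrier of 2.6 kcal/mol in electronic energy above the separated molecules at B3LYP-D3(BJ)/def2-SVP in the gas phase. A change of basis set comes next, with a barrier of 2.2 kcal/mol in electronic energy above the separated molecules at B3LYP-D3(BJ)/6-31G(d)//B3LYP-D3(BJ)/def2-SVP in the gas phase. A change of functional on that same basis set brings a barrier of 2.9 kcal/mol in electronic energy above the separated molecules at M06-2X/6-31G(d)//B3LYP-D3(BJ)/def2-SVP in the gas phase. The remaining level has a functional and a basis set of its own, and there the computed value is a barrier of 7.5 kcal/mol in electronic energy above the separated molecules at ωB97X-D/6-311+G(d,p)//B3LYP-D3(BJ)/def2-SVP in the gas phase.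

Now the whole step, from the two molecules to the ring. In the same order of levels, the calculation arrives at a reaction energy of -27.3 kcal/mol in electronic energy between the separate, relaxed molecules of the two sides at B3LYP-D3(BJ)/def2-SVP in the gas phase. The next entry is a reaction energy of -28.8 kcal/mol in electronic energy between the separate, relaxed molecules of the two sides at B3LYP-D3(BJ)/6-31G(d)//B3LYP-D3(BJ)/def2-SVP in the gas phase. After it stands a reaction energy of -37.9 kcal/mol in electronic energy between the separate, relaxed molecules of the two sides at M06-2X/6-31G(d)//B3LYP-D3(BJ)/def2-SVP in the gas phase. The row closes with a reaction energy of -28.7 kcal/mol in electronic energy between the separate, relaxed molecules of the two sides at ωB97X-D/6-311+G(d,p)//B3LYP-D3(BJ)/def2-SVP in the gas phase.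

That leaves your second question, the barrier at each level beside the barrier at the level of the geometries. Again in the same order, set against B3LYP-D3(BJ)/def2-SVP, B3LYP-D3(BJ)/6-31G(d)//B3LYP-D3(BJ)/def2-SVP moves the barrier, counted from the separated molecules, by 0.4 kcal/mol: the two values count as about the same; both barriers are in electronic energy in the gas phase. For the next level, set against B3LYP-D3(BJ)/def2-SVP, M06-2X/6-31G(d)//B3LYP-D3(BJ)/def2-SVP moves the barrier, counted from the separated molecules, by 0.3 kcal/mol: the two values count as about the same; both barriers are in electronic energy in the gas phase. Finally, set against B3LYP-D3(BJ)/def2-SVP, ωB97X-D/6-311+G(d,p)//B3LYP-D3(BJ)/def2-SVP raises the barrier, counted from the separated molecules, by 4.9 kcal/mol; both barriers are in electronic energy in the gas phase.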